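`C=[CH:5][NH2:6].N/[CH:1]=[CH:8]\O`

Two bonds have to be made, C1-C5 and C8-N6, and one bond has to be given up: N6-C5 breaks. The whole change reads `C=[CH:5][NH2:6].N/[CH:1]=[CH:8]\O>>C=[CH:5][C@@H:1](N)[C@@H:8](O)[NH2:6]`.

What does this mean for the two molecules? In `C=[CH:5][NH2:6]` the amino nitrogen N6 is bonded to the vinyl carbon C5. In `N/[CH:1]=[CH:8]\O` the carbons C1 and C8 are joined by a double bond, C1 bearing an amino group and C8 a hydroxyl group. In the product `C=[CH:5][C@@H:1](N)[C@@H:8](O)[NH2:6]` the vinyl group stands on C1 and the amino group N6 stands on C8. The bond C8-C1 drops to a single bond.

What shape does the saddle point take? The reacting atoms C1, C5, N6 and C8 form a ring of four atoms there.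

Where do the geometries come from? The saddle point and the minima on both sides were optimised at B3LYP-D3(BJ)/def2-SVP, and each further level is a single point on those structures. As for the convention, the level is B3LYP-D3(BJ)/def2-SVP in the gas phase and the energies are given in electronic energy, unless something else is named; a barrier is counted from the separated molecules.

How high is the barrier, and how does the number differ when the level is changed?

Take the shifts to begin with, one level after the other. For this saddle point, going from B3LYP-D3(BJ)/def2-SVP to M06-2X/def2-TZVP//B3LYP-D3(BJ)/def2-SVP, in electronic energy in the gas phase, raises the barrier, counted from the separated molecules, by 5.5 kcal/mol.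

And the third level? Here going from B3LYP-D3(BJ)/def2-SVP to ωB97M-V/def2-TZVP//B3LYP-D3(BJ)/def2-SVP, in electronic energy in the gas phase, raises the barrier, counted from the separated molecules, by 4.5 kcal/mol.

What are the barriers themselves, in the same order of levels? According to the calculation, the barrier in electronic energy above the separated molecules in the gas phase, always with the saddle point and the minima on both sides as optimised at B3LYP-D3(BJ)/def2-SVP, comes to 53.3 kcal/mol at B3LYP-D3(BJ)/def2-SVP, 58.8 kcal/mol at M06-2X/def2-TZVP and 57.8 kcal/mol at ωB97M-V/def2-TZVP.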